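`c1ccc(/[CH:6]=[CH:4]/[CH2:9][O:8][C:7]#[N:5])cc1`

The bonds to look for are N5-C6 and O8-C9, in `c1ccc(/[CH:6]=[CH:4]/[CH2:9][O:8][C:7]#[N:5])cc1>>c1ccc([C@H:6]([N:5]=[C:7]=[O:8])[CH:4]=[CH2:9])cc1`.

As drawn, from left to right, this step is a [3,3]-sigmatropic rearrangement of an allylic cyanate or thiocyanate to an isocyanate or isothiocyanate.

What is the starting molecule? It is `[N:5]#[C:7][O:8][CH2:9]/[CH:4]=[CH:6]/c1ccccc1`, an allylic cyanate with a phenyl ring at one end of its allyl chain. C6 carries the phenyl ring and one hydrogen, and a double bond, drawn trans, joins it to C4. C4 carries one hydrogen and the methylene carbon C9. C9 bears O8, O8 bears C7, and C7 ends the chain with a triple bond to N5.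

Which atoms become linked, and which part? The nitrogen N5 and the carbon C6 that carries the phenyl ring become linked: N5-C6 forms. The oxygen O8 and the methylene carbon C9 part: O8-C9 breaks.

What happens to the bonds between these atoms? Four of them change their order as drawn. C7-O8 rises to a double bond. N5-C7 drops from a triple to a double bond. C9-C4 rises to a double bond. C4-C6 drops to a single bond.

Which atoms make up the reacting core? There are six: N5, C7, O8, C9, C4 and C6. At the saddle point they form a ring of six atoms. The phenyl ring stands outside this ring, bonded to C6.

What is new in the product? It is `[CH2:9]=[CH:4][C@@H:6]([N:5]=[C:7]=[O:8])c1ccccc1`, an isocyanate. C6 now bears the phenyl ring, one hydrogen, N5 and C4, and it is drawn as a stereocentre of one configuration. N5 is doubly bonded to C7, C7 is doubly bonded to O8, and C4 and C9 now make up a terminal vinyl group.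

In this class one molecule passes through the saddle point; level, geometries and harmonic frequencies: B3LYP-D3(BJ)/def2-SVP, gas phase; both barriers count from the reactant at its lowest located minimum.

Added here is the change in zero-point energy, the energy that a molecule's vibrations keep even at absolute zero.

The barrier goes from 13.0 kcal/mol in electronic energy to 11.7 kcal/mol with zero-point energy: by -1.3 kcal/mol.

Four in five of 168 counted reactions of the class show a correction from -1.4 kcal/mol to -0.6 kcal/mol, median -0.9 kcal/mol.

For a further reaction of the class: its electronic barrier less 0.9 kcal/mol, margin 0.5 kcal/mol: enough in at least four of five counted reactions.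

For this reaction the median correction gives 12.1 kcal/mol, the computed barrier 11.7 kcal/mol: a gap of 0.4 kcal/mol, inside the margin.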